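`C/[N:9]=[CH:3]/[CH:5]=[CH:4]\[O:6][C:1](=O)c1c(F)c(F)c(F)c(F)c1F`

Start with the bond to make and the bond to break: N9-C1 forms and O6-C1 breaks, as you can read from the reaction as drawn, `C/[N:9]=[CH:3]/[CH:5]=[CH:4]\[O:6][C:1](=O)c1c(F)c(F)c(F)c(F)c1F>>C[N:9](/[CH:3]=[CH:5]\[CH:4]=[O:6])[C:1](=O)c1c(F)c(F)c(F)c(F)c1F`. What is C1? It is the carbonyl carbon of a pentafluorobenzoyl group, and on the left side it is bound to O6. What is N9? It is the imine nitrogen, with a methyl group on it and a double bond to C3. Between these two ends runs a chain: O6 is bound to C4, C4 carries a double bond to C5, C5 is singly bound to C3, and C3 is double-bonded to N9. Count the atoms from O6 to N9 and you get five. The drawing also places O6 and C3 cis across the double bond between C5 and C4. N9 has a lone pair as drawn, and C1 is the atom it has to reach, so the acyl group travels from one end of the chain to the other.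

Now look at the right side. What has become of the chain? N9 has three single bonds, to the methyl group, to C3 and to C1, which makes it an amide nitrogen. O6 has lost its bond to C1 and stands as the aldehyde oxygen on C4. Four further bonds change in the same step. N9-C3 drops to a single bond, C3-C5 rises to a double bond, C5-C4 drops to a single bond, and C4-O6 rises to a double bond. Trace them along the chain and you see each double bond moved one place toward O6. The fluorinated ring carries its five fluorine atoms through unchanged. One question is left for you: how high is the saddle point of this transfer?

Each number in a solvent rests on single points at the gas-phase geometries, in electronic energy at B3LYP-D3(BJ)/def2-SVP, and is set against the gas phase; the barrier is counted from the minimum at the reactant end of the path; up to 0.5 kcal/mol counts as about the same. In the calculation, this acyl transfer has a barrier of 6.5 kcal/mol in the gas phase. In acetonitrile the conductor-like model lowers the barrier by 2.7 kcal/mol and SMD lowers it by 2.6 kcal/mol. In toluene the conductor-like model lowers the barrier by 1.4 kcal/mol and SMD lowers it by 1.2 kcal/mol. Acetonitrile leaves the barrier 1.3 kcal/mol below where toluene leaves it, both in the conductor-like model. The charges are IAO charges. The labelled atoms as drawn are C1, O6, C4, C5, C3 and N9, the carbonyl carbon and the five atoms of the chain, and at them N9-C1 forms, O6-C1 breaks, C3-C5 and C4-O6 rise to double bonds, and N9-C3 and C5-C4 drop to single bonds. Signs aside, the labelled atoms bear about as much charge at the transition state as at the reactant end of the path. Take 100 steps computed alike whose labelled atoms bear about as much charge, signs aside, at the transition state: acetonitrile in the conductor-like model lowers the barrier in 46 of them, leaves it about the same in 36 and raises it in 18; this step is among the 46 with the lower barrier; in SMD acetonitrile lowers this step's barrier.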